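I start with the groups on the reacting atoms in `F/[CH:2]=[CH:5]/[CH:9]=[CH2:6].Fc1cccc(C[CH:3]=[O:7])c1>>Fc1cccc(C[C@@H:3]2[C@H:2](F)[CH:5]=[CH:9][CH2:6][O:7]2)c1`. C2 carries a fluorine. C3 is the aldehyde carbon, double-bonded to O7. A methylene joins C3 to a meta-fluorophenyl ring. C5 and C9 sit between the two ends of the chain, and C6 is a bare methylene end. The drawn product holds a six-membered ring of C3, C2, C5, C9, C6 and O7. C2-C3 forms. C6-O7 forms. C5-C9 rises to a double bond. C2-C5 and C9-C6 drop to single bonds. C3-O7 drops to a single bond.

The step drawn here, read from left to right, is a hetero-Diels-Alder reaction of a diene with a heterodienophile.

What should the climb cost? The forecaster reasoned that an aldehyde with no catalyst would be a poor partner. Its carbonyl pi bond should be strong, and the barrier should stand above that of an all-carbon partner. The forecaster thought the fluorine on C2 would make the diene a little less nucleophilic. The forecaster judged that the aryl ring would raise the barrier slightly.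

And the energy of the whole step? The forecaster reasoned that two pi bonds would be traded for two sigma bonds. The forecaster expected a strong carbonyl pi bond to be lost. The step should run downhill, with less energy released than in an all-carbon case.

Now I want real figures. The level is ωB97M-V/def2-TZVP//B3LYP-D3(BJ)/def2-SVP in the gas phase, the energies are given in electronic energy and a barrier is counted from the separated molecules, unless something else is named. The calculation gives a barrier that comes to 24.5 kcal/mol above the separated molecules, in electronic energy at ωB97M-V/def2-TZVP//B3LYP-D3(BJ)/def2-SVP in the gas phase. The blind forecast of 28.0 kcal/mol for the barrier in electronic energy above the separated molecules at ωB97M-V/def2-TZVP//B3LYP-D3(BJ)/def2-SVP in the gas phase was 3.5 kcal/mol too high.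

Next I ask where the count begins. The two partners can also sit together as a complex. That is a second place to count from. There I get a barrier that comes to 28.3 kcal/mol above the complex of the two partners, in electronic energy at ωB97M-V/def2-TZVP//B3LYP-D3(BJ)/def2-SVP in the gas phase.

I check the gap between the two zeros at the level of the geometries. Counted from the complex of the two partners the barrier in electronic energy at B3LYP-D3(BJ)/def2-SVP in the gas phase is 6.2 kcal/mol higher than counted from the separated molecules. One caution: in a basis of this size each partner borrows the other's basis functions once the two are close, which lowers the complex and the transition state by a few kcal/mol against the separated molecules (basis-set superposition).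

Now I keep the structures and vary the method. Keeping the structures of the saddle point and of the minima on both sides as B3LYP-D3(BJ)/def2-SVP gave them, the barrier in electronic energy above the separated molecules in the gas phase is 17.4 kcal/mol at B3LYP-D3(BJ)/def2-SVP, 22.9 kcal/mol at M06-2X/6-311+G(d,p), 20.3 kcal/mol at PBE0-D3(BJ)/def2-TZVP and 24.5 kcal/mol at ωB97M-V/def2-TZVP. I measure each against the geometry's own level. With B3LYP-D3(BJ)/def2-SVP as the reference, M06-2X/6-311+G(d,p)//B3LYP-D3(BJ)/def2-SVP gives a barrier, counted from the separated molecules, that is 5.5 kcal/mol higher, in electronic energy in the gas phase. On the same footing, with B3LYP-D3(BJ)/def2-SVP as the reference, PBE0-D3(BJ)/def2-TZVP//B3LYP-D3(BJ)/def2-SVP gives a barrier, counted from the separated molecules, that is 2.9 kcal/mol higher, in electronic energy in the gas phase.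

Last come the surroundings. Going from the gas phase to a conductor-like polarizable continuum model of toluene at B3LYP-D3(BJ)/def2-SVP, in electronic energy, raises the barrier, counted from the separated molecules, by 1.1 kcal/mol. With the second model, going from the gas phase to the SMD (solvation model based on density) continuum model of toluene at B3LYP-D3(BJ)/def2-SVP, in electronic energy, raises the barrier, counted from the separated molecules, by 1.3 kcal/mol. Going from the gas phase to a conductor-like polarizable continuum model of acetonitrile at B3LYP-D3(BJ)/def2-SVP, in electronic energy, raises the barrier, counted from the separated molecules, by 2.1 kcal/mol. With its second model, going from the gas phase to the SMD (solvation model based on density) continuum model of acetonitrile at B3LYP-D3(BJ)/def2-SVP, in electronic energy, raises the barrier, counted from the separated molecules, by 1.7 kcal/mol.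

So where does the step lead? The step has a reaction energy that comes to -26.8 kcal/mol between the separate, relaxed molecules of the two sides, in electronic energy at ωB97M-V/def2-TZVP//B3LYP-D3(BJ)/def2-SVP in the gas phase. The blind forecast of -16.0 kcal/mol for the reaction energy in electronic energy between the separate, relaxed molecules of the two sides at ωB97M-V/def2-TZVP//B3LYP-D3(BJ)/def2-SVP in the gas phase was 10.8 kcal/mol too high. The path shows a reaction energy that comes to -21.4 kcal/mol between the minima at the two ends of the path, in electronic energy at ωB97M-V/def2-TZVP//B3LYP-D3(BJ)/def2-SVP in the gas phase. The geometry's own level gives a reaction energy that comes to -19.9 kcal/mol between the minima at the two ends of the path, in electronic energy at B3LYP-D3(BJ)/def2-SVP in the gas phase.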